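`C[C@@:2]12[N:3]=[N:8][C@@H:1]([N:4]=[N:6]1)[C:5](C)=[CH:11]2>>C[c:2]1[n:3][n:8][cH:1][c:5](C)[cH:11]1.[N:4]#[N:6]`

`COC[C:5]1=[CH:11][C@@:2]2(C)[N:3]=[N:8][C@@H:1]1[N:4]=[N:6]2>>COC[c:5]1[cH:1][n:8][n:3][c:2](C)[cH:11]1.[N:4]#[N:6]`

One class holds both reactions shown: taken from left to right as drawn, either one is a retro-Diels-Alder loss of dinitrogen from the bicyclic adduct of an azine and an alkyne.

Common to the methyl member and the methoxymethyl member is the left-hand core: a bicyclic molecule with bridgehead atoms C1, which carries hydrogen, and C2, which carries a methyl group, linked by three two-atom bridges, namely N3 and N8, N4 and N6, and C5 and C11, each pair joined by a double bond. On the right-hand side of each reaction stand two molecules: a six-membered ring of C2, N3, N8, C1, C5 and C11, and dinitrogen, made of N4 and N6. Two bonds break, C2-N6 and N4-C1, and no bond on the right-hand side joins two atoms that are unbonded on the left. N6-N4 rises to a triple bond. In the ring, C2-N3, C2-C11, C1-N8 and C1-C5 gain double-bond character, and N8-N3 drops to a single bond. The one group changed stands on C5: methyl in the methyl member, methoxymethyl in the methoxymethyl member. On the left-hand side C5 is an end of C1-C5 and lies next to C1, which is an end of the broken N4-C1. On the right-hand side the group sits on C5, a ring atom bonded to C1 and C11.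

Lower means further towards the negative; at 1.0 kcal/mol or less apart, two reaction energies are too close to call; what is compared throughout is the electronic reaction energy at B3LYP-D3(BJ)/def2-SVP; in the solvent model no structure is relaxed again: reactants and products stand as optimised in the gas phase; both reaction energies are defined alike: the difference between the separate, relaxed molecules of the two sides, with the left-hand side subtracted.

The reaction energies in the gas phase are -59.3 kcal/mol (the methyl member) and -58.2 kcal/mol (the methoxymethyl member): the methyl member is lower in reaction energy by 1.1 kcal/mol.

In a conductor-like polarizable continuum model of acetonitrile, -61.0 kcal/mol is computed as the reaction energy of the methyl member, -60.0 kcal/mol as that of the methoxymethyl member; the two differ by 1.0 kcal/mol: too close to call.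

Subtracting the methyl member's reaction energy from the methoxymethyl member's gives the energy of a formal exchange: the methoxymethyl member's reaction forwards, the methyl member's backwards.

On going from the gas phase to the conductor-like model of acetonitrile the reaction energy of the methyl member shifts by -1.7 kcal/mol, the one of the methoxymethyl member by -1.8 kcal/mol; the difference reads +1.1 kcal/mol in the gas phase and +1.0 kcal/mol in the conductor-like model of acetonitrile and so changes by 0.1 kcal/mol.

In this class, where 53 pairs of 42 reactions are counted, signs aside, the median is 1.8 kcal/mol for a reaction energy's shift and 0.3 kcal/mol for a difference's change, and 0.5 kcal/mol bounds the change in eight pairs out of ten; ranking is possible in the gas phase for 30 pairs: in the conductor-like model of acetonitrile the ranking comes out the same in 28, opposite in none, too close to call in 2; the pairs counted for the class include this pair.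

For a pair of the class that was not counted, take the difference as it stands in the gas phase and use that value in the conductor-like model of acetonitrile: eight pairs out of ten stay within 0.5 kcal/mol; of the 30 ranked pairs the ranking survives in 28; a difference changes by 0.3 kcal/mol in the median, a reaction energy on its own shifts by 1.8 kcal/mol: at least twice as much; the counts compare one setting with the other and give no verdict on the continuum model.

This pair's own difference changes by 0.1 kcal/mol between the two settings, within the rule's 0.5 kcal/mol; and a ranking is possible in the gas phase (the methyl member lower) but not in the conductor-like model of acetonitrile.

How often such an estimate holds was counted on some computed cases of the class; for further cases it may hold less often.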